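`CCC(=O)[C:2]1=[C:8](Cl)[CH2:3][S:1](=O)(=O)[CH2:4]1`

C3-S1 and C4-S1 are the two bonds that have to break, and C3-C8, C2-C4 and C8-C2 are the three that have to change their order, in `CCC(=O)[C:2]1=[C:8](Cl)[CH2:3][S:1](=O)(=O)[CH2:4]1>>CCC(=O)[C:2]([C:8](Cl)=[CH2:3])=[CH2:4].O=[S:1]=O`. As drawn, from left to right, this step is a cheletropic loss of sulfur dioxide from a 3-sulfolene to a diene.

The reactant `CCC(=O)[C:2]1=[C:8](Cl)[CH2:3][S:1](=O)(=O)[CH2:4]1` is a five-membered ring that holds one sulfur atom and four carbon atoms. The sulfur carries two oxygens, each drawn with a double bond, so it is a sulfone, and the ring also holds one carbon-carbon double bond. Going round the ring from the sulfur, S1 is bonded to C3, C3 to C8, C8 to C2 through the drawn double bond, C2 to C4, and C4 back to S1. C3 and C4 are methylene carbons, each with two hydrogens, and each is bonded directly to S1. C8 carries a chlorine atom. C2 carries a ketone: its carbonyl carbon is bonded directly to C2 and also bears an ethyl group. The two substituents stand on neighbouring ring atoms, the two ends of the double bond. C3 has the chlorine-bearing carbon as its neighbour, and C4 has the ketone-bearing carbon as its neighbour. The two methylene carbons are therefore different as drawn.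

Now the changes. C3-S1 breaks and C4-S1 breaks, and S1 leaves with its two oxygens as sulfur dioxide, `O=S=O`. C3-C8 rises to a double bond. C2-C4 rises to a double bond. C8-C2 drops to a single bond. One molecule goes in and two come out. The ring is gone, and what remains is the open chain `[CH2:3]=[C:8](Cl)[C:2](=[CH2:4])C(=O)CC`, the diene, which keeps all seven carbons of the reactant. C3 and C4 are now its two methylene ends, and C8 and C2 are its two inner carbons. The chlorine stays on C8 and the ketone stays on C2. The carbon-chlorine bond, the carbonyl group and the ethyl group are outside the list of bonds that change, yet they are the groups that sit on the reacting carbons or right beside them in both the reactant and the diene.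

A bond's progress is the share made of its change in Wiberg bond order from end to end of the path; the energies, electronic, in the gas phase, at B3LYP-D3(BJ)/def2-SVP, count from the minimum at the reactant end of the path. 20.1 kcal/mol up to the saddle point, +1.5 kcal/mol from end to end of the path. The saddle point has C3-S1 at 2.22 Å (bond order 0.40) and C4-S1 at 2.40 Å (bond order 0.30). At the saddle point the two breaking bonds have come 54% of their way on the mean; its class, 408 steps computed alike, has a median of 54%, with eight of ten from 50% to 58%: this step lies inside that span. Up to a reaction energy of +1.1 kcal/mol, their median, these steps make up the half with the lower reaction energies, with saddle points at a median of 54%; the other half at 55%: in this class the two halves do not part clearly; this step is of the half with the higher reaction energies. Beside two other classes computed alike, from the most downhill on, each with its median reaction energy and the median of how far the bonds have come at its saddle points: a diimide reduction of an alkyne, 67 steps: -89.5 kcal/mol, 15%; a propargyl Claisen-type [3,3]-sigmatropic rearrangement to an allene, 120 steps: -24.9 kcal/mol, 38%; this step's class, 408 steps: +1.1 kcal/mol, 54%. A basis as small as def2-SVP describes oxidised sulfur poorly. On the same geometries the more reliable ωB97M-V/def2-TZVP gives this step a barrier of 33.7 kcal/mol and a reaction energy of +12.9 kcal/mol. At ωB97M-V/def2-TZVP the median reaction energy for this step's class would be about +14 kcal/mol in place of +1.1 kcal/mol.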